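The bonds to break in `N#CC[C:8]1=[CH:1][CH2:4][C:2](=O)[O:9][C@@H:7]1c1ccccc1>>N#CC/[C:8]([CH:1]=[CH2:4])=[CH:7]/c1ccccc1.O=[C:2]=[O:9]` are C4-C2 and C7-O9. No bond between a new pair of atoms appears in the drawing. I take the left side as it stands. The reactant `N#CC[C:8]1=[CH:1][CH2:4][C:2](=O)[O:9][C@@H:7]1c1ccccc1` has a six-membered ring with one oxygen in it. Let me walk round that ring. C8 is double-bonded to C1. C1 is joined to the methylene carbon C4. C4 is joined to the carbonyl carbon C2. C2 is joined to the ring oxygen O9. O9 is joined to C7, and C7 is joined to C8, which brings me back to the start. C7 carries the phenyl ring and one hydrogen, and it is the stereocentre. C8 carries the cyanomethyl group.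

Now I cut the two bonds. C2 leaves with O9 and the carbonyl oxygen, and that unit is `O=[C:2]=[O:9]`. O9-C2 rises to a double bond. What stays behind is a chain of four carbons: C4, C1, C8 and C7. C4-C1 rises to a double bond. C1-C8 drops to a single bond. C8-C7 rises to a double bond. The phenyl ring stays on C7, and the cyanomethyl group stays on C8. That chain is `[CH2:4]=[CH:1]/[C:8](=[CH:7]\c1ccccc1)CC#N`. The stereocentre at C7 is gone from the drawing.

As drawn, from left to right, this step is a retro-hetero-Diels-Alder loss of carbon dioxide from a 3,6-dihydro-2-pyranone to a diene.

So the structures are settled. Three questions stay open. How high is the saddle point? How far does that height move from one level of theory to another? Where does the path end in energy?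

Before I quote anything, I fix the convention: barriers are counted from the reactant at its lowest located minimum; unless something else is named they are given in electronic energy, in the gas phase, at ωB97M-V/def2-TZVP//B3LYP-D3(BJ)/def2-SVP. For this step the calculation finds a barrier of 49.0 kcal/mol in electronic energy above the reactant at its lowest located minimum at ωB97M-V/def2-TZVP//B3LYP-D3(BJ)/def2-SVP in the gas phase.

Now the second question. Keeping the structures of the saddle point and of the minima on both sides as B3LYP-D3(BJ)/def2-SVP gave them, the barrier in electronic energy above the reactant at its lowest located minimum in the gas phase is 41.0 kcal/mol at B3LYP-D3(BJ)/def2-SVP, 40.4 kcal/mol at B3LYP/6-31G(d), 49.7 kcal/mol at M06-2X/def2-TZVP, 47.5 kcal/mol at ωB97X-D/def2-TZVP and 49.0 kcal/mol at ωB97M-V/def2-TZVP. I take the shifts one at a time. Set against B3LYP-D3(BJ)/def2-SVP, B3LYP/6-31G(d)//B3LYP-D3(BJ)/def2-SVP moves the barrier, counted from the reactant at its lowest located minimum, by 0.6 kcal/mol, which counts as about the same, both in electronic energy in the gas phase. Next, set against B3LYP-D3(BJ)/def2-SVP, M06-2X/def2-TZVP//B3LYP-D3(BJ)/def2-SVP raises the barrier, counted from the reactant at its lowest located minimum, by 8.6 kcal/mol, both in electronic energy in the gas phase. And then, set against B3LYP-D3(BJ)/def2-SVP, ωB97X-D/def2-TZVP//B3LYP-D3(BJ)/def2-SVP raises the barrier, counted from the reactant at its lowest located minimum, by 6.5 kcal/mol, both in electronic energy in the gas phase.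

Now the third question. The right side of the arrow holds two molecules. The step shows a reaction energy in electronic energy between the minima at the two ends of the path at ωB97M-V/def2-TZVP//B3LYP-D3(BJ)/def2-SVP in the gas phase that comes to 2.1 kcal/mol. I also find a reaction energy in electronic energy between the minima at the two ends of the path at B3LYP-D3(BJ)/def2-SVP in the gas phase that comes to 0.1 kcal/mol.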